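The reactant `[CH2:6]=[C:1](C[O:4][C:3](=O)O)OC` can be read from left to right as a terminal alkene, a methylene link and a carbonic acid half-ester. C1 is the inner alkene carbon; it bears a methoxy group, the terminal methylene C6 and the methylene group that leads on to O4. O4 in turn is bonded to C3, the carbonyl carbon, which also carries a hydroxyl group. In the product `CO[C:1]1([CH2:6][C:3](=O)O)C[O:4]1` the carbonyl carbon sits on C6 as part of a carboxylic acid side chain, and O4 is a member of a three-membered ring with C1 and the former linking methylene. Reading one structure against the other, C3-C6 forms, C1-O4 forms and C3-O4 breaks, while C1-C6 drops to a single bond. The labelled reaction is `CO[C:1](C[O:4][C:3](=O)O)=[CH2:6]>>CO[C:1]1([CH2:6][C:3](=O)O)C[O:4]1`. At the transition state the reacting atoms C1, C6, C3 and O4 form a ring of four atoms.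

A forecaster who saw only these structures reasoned from the methoxy group on C1. The forecaster argued that this group makes C6 the nucleophilic end of the double bond, so that attack of C6 on C3 should open the sequence. It reasoned that C3 must become tetrahedral before it could release O4, and that the freed oxygen would then add to a cation-like C1. The closure of the small ring was therefore expected to trail the carbon-carbon bond. The forecaster pictured one saddle point but a path in two stages. The barrier was expected to be high, since the forecaster judged the alkene a weak nucleophile and the carbonyl carbon a deactivated electrophile, and since the product ring should offer no thermodynamic pull. The transition state was expected to be late.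

Two conventions are needed for what comes next. For the energies, barriers are counted from the minimum at the reactant end of the path; unless something else is named they are given in electronic energy, in the gas phase, at B3LYP-D3(BJ)/def2-SVP. For the bonds, bond orders are Wiberg bond orders in the IAO basis.

The point to examine on the way from the reactant end is the top of the profile, where all three contacts of the four-membered arrangement can be read side by side: at 42% of the stretch of the path in which the bonds change the electronic energy at B3LYP-D3(BJ)/def2-SVP in the gas phase is 59.5 kcal/mol above the minimum at the reactant end of the path, with C3-C6 at 1.74 Å (bond order 0.65), C1-O4 at 2.08 Å (0.18), C3-O4 at 1.70 Å (0.54). This is the saddle point itself, and the calculation assigns the step a 59.5 kcal/mol barrier in electronic energy above the minimum at the reactant end of the path at B3LYP-D3(BJ)/def2-SVP in the gas phase. A single-point refinement on the same geometry yields a 58.5 kcal/mol barrier in electronic energy above the minimum at the reactant end of the path at ωB97M-V/def2-TZVP//B3LYP-D3(BJ)/def2-SVP in the gas phase. On the height, the blind forecast of 40.0 kcal/mol for the barrier in electronic energy above the minimum at the reactant end of the path at B3LYP-D3(BJ)/def2-SVP in the gas phase lies 19.5 kcal/mol under the calculated value.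

Where along the bond changes does this summit stand? The blind forecast that the transition state would be late does not hold: judged by how far the bond changes have come, the transition state is central.

What remains to look at beyond the summit is the oxygen O4, its distance to C3 and its distance to C1. The end of the stretch shows where these contacts arrive: at 100% of the stretch of the path in which the bonds change the electronic energy at B3LYP-D3(BJ)/def2-SVP in the gas phase is 22.3 kcal/mol above the minimum at the reactant end of the path, with C3-C6 at 1.52 Å (bond order 0.94), C1-O4 at 1.52 Å (0.82), C3-O4 at 2.30 Å (0.04).

Now the sequence of the two new bonds. The blind forecast that C3-C6 would change before C1-O4 along the path holds: along the path C1-O4 lags behind C3-C6. For the bond that is given up, along the path C3-O4 changes before C1-O4.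

There remains the form of the path as a whole. The blind forecast that the path would run in two stages does not hold: the path has a single stage.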